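`CC[C:7]#[N+:3][N-:1]C.C/[CH:6]=[N:5]/C`

C7-N5 and N1-C6 are the bonds that have to be made in `CC[C:7]#[N+:3][N-:1]C.C/[CH:6]=[N:5]/C>>CC[C:7]1=[N:3][N:1](C)[C@@H:6](C)[N:5]1C`. The step drawn here, read from left to right, is a 1,3-dipolar cycloaddition of a nitrile imine to an imine.

What stands on each side? On the left is the nitrile imine, an open chain in which C7 is triply bonded to N3, N3 bears the formal plus charge and N1 bears the formal minus charge. Beside it is the imine, with its double bond between N5 and C6. On the right is one neutral molecule, a five-membered ring of C7, N3, N1, C6 and N5.

Which bonds are new, and which are gone? The ring closes through the new bonds C7-N5 and N1-C6. No bond breaks outright. N5-C6 drops to a single bond, and C7-N3, a triple bond on the left, is the ring's one double bond on the right. Both formal charges are gone.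

What do the reacting atoms carry? C7 bears an ethyl group, while N1 and N5 each bear a methyl group. C6 bears a methyl group and a hydrogen. The imine is drawn with its two methyl groups trans across the double bond. In the product, C6 is a stereocentre, drawn in one configuration.

Each reaction energy is taken between the separate, relaxed molecules of the two sides; the energies are electronic, in the gas phase; only the level of the energy changes: the geometries are those of B3LYP-D3(BJ)/def2-SVP. The reaction energy of this step is -64.7 kcal/mol at M06-2X/def2-TZVP, -67.6 kcal/mol at ωB97M-V/def2-TZVP; the shift is -2.9 kcal/mol. In this class, with 49 steps counted, the same change of level shifts the reaction energy by -2.6 kcal/mol in the median, by -3.2 kcal/mol to -1.9 kcal/mol in eight of ten; this step, one of those counted, lies inside that span. As to a further step of the class, the estimate of the reaction energy at ωB97M-V/def2-TZVP is the value at M06-2X/def2-TZVP less 2.6 kcal/mol, usually to within 0.7 kcal/mol (how far the span above reaches from its median); the margin is on the shift between the two levels alone, not on how accurate either level is. This step by the rule: -64.7 kcal/mol less 2.6 kcal/mol comes to -67.3 kcal/mol; the calculation at ωB97M-V/def2-TZVP has -67.6 kcal/mol, a gap of 0.3 kcal/mol, inside the margin.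

How often such an estimate holds was counted on some computed cases of the class; for further cases it may hold less often.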